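The first partner, `C[CH:1]=[N+:3]=[N-:4]`, is a chain of three reacting atoms. C1 carries a methyl group and one hydrogen and is drawn with a double bond to N3. N3 bears the formal positive charge, and the terminal N4 bears the formal negative charge. The second partner, `CC(=O)[C:6]#[CH:7]`, is an alkyne. C6 carries the acetyl group, and C7 is the unsubstituted end with its single hydrogen. The product `CC(=O)[C:6]1=[CH:7][C@@H:1](C)[N:3]=[N:4]1` is a ring of five atoms in which the methyl-bearing carbon is joined to the former alkyne terminus and the terminal nitrogen is joined to the carbon that holds the acetyl group.

Reading reactants against product gives the list of changes. Two bonds form: C1-C7 forms, and N4-C6 forms. Within the chain, C1-N3 drops to a single bond, and in the alkyne partner the triple bond between C7 and C6 is drawn as a double bond in the product. The formal charges on N3 and N4 are gone in the ring. In the transition state the reacting atoms C1, N3, N4, C6 and C7 form a ring of five atoms.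

The drawings leave several things open. How high is the barrier? Where along the path does the transition state lie? Do the two new bonds change at one pace, or one after the other?

Two conventions are needed for what comes next: by bond order is meant the Wiberg bond order in the IAO basis, and the level is B3LYP-D3(BJ)/def2-SVP in the gas phase and the energies are given in electronic energy, unless something else is named; a barrier is counted from the complex of the two partners.

The path is followed from the reactant end, and the quantities to watch are the two distances that will become ring bonds. In the calculation, 2% into the stretch of the path in which the bonds change, the electronic energy at B3LYP-D3(BJ)/def2-SVP in the gas phase stands at 6.0 kcal/mol above the complex of the two partners; C1-C7 is 2.58 Å long (bond order 0.08), N4-C6 is 2.78 Å long (0.04).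

The next question is the height of the summit. The path's own level gives a barrier in electronic energy above the complex of the two partners at B3LYP-D3(BJ)/def2-SVP in the gas phase that comes to 11.1 kcal/mol. A single-point refinement on the same geometry yields a barrier in electronic energy above the complex of the two partners at ωB97M-V/def2-TZVP//B3LYP-D3(BJ)/def2-SVP in the gas phase that comes to 12.6 kcal/mol. As for the location of the summit, the transition state comes at 27% of the stretch of the path in which the bonds change.

Beyond the saddle point the same two contacts are examined again, on the product side, where each can be set against the length of an ordinary single bond. According to the computed path, 74% into the stretch of the path in which the bonds change, the electronic energy at B3LYP-D3(BJ)/def2-SVP in the gas phase stands at 19.8 kcal/mol below the complex of the two partners; C1-C7 is 1.55 Å long (bond order 0.95), N4-C6 is 2.00 Å long (0.64).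

That leaves the question of sequence for the two ring-closing bonds, and on this the analysis of the whole path is explicit: along the path C1-C7 changes before N4-C6.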